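`CCC(=O)[C:7](=[CH2:6])[CH2:4][O:2][C:3]#[N:5]`

Six atoms form the ring in which the bonds change: C4, O2, C3, N5, C6 and C7, in that order around it. Check that against the drawing: `CCC(=O)[C:7](=[CH2:6])[CH2:4][O:2][C:3]#[N:5]>>CCC(=O)[C:7]([CH2:6][N:5]=[C:3]=[O:2])=[CH2:4]`.

The step drawn here, read from left to right, is a [3,3]-sigmatropic rearrangement of an allylic cyanate or thiocyanate to an isocyanate or isothiocyanate.

On the left, O2 is bonded to both C4 and C3, and C3 is tied to N5 by a triple bond. C4 is joined to C7, and C7 carries C6 through a double bond; the ketone group on C7 stands outside the ring. On the right, N5 is bonded to C6, and N5, C3 and O2 make up the isocyanate group, with C4 and C7 now doubly bonded. Read off the two sides, N5-C6 forms and O2-C4 breaks. C3-O2 rises to a double bond, N5-C3 drops to a double bond, C4-C7 rises to a double bond and C7-C6 drops to a single bond. That much the drawing gives; everything beyond it has to come from the calculation. What follows is electronic energy at B3LYP-D3(BJ)/def2-SVP in the gas phase wherever nothing else is named, with each barrier counted from the minimum at the reactant end of the path. Bond orders are Wiberg bond orders in the IAO basis and charges are IAO charges.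

Take the two bonds that form and break: how long is O2-C4, and how far apart are N5 and C6, at a point on the climb? At 25% of the stretch of the path in which the bonds change the electronic energy at B3LYP-D3(BJ)/def2-SVP in the gas phase is 14.5 kcal/mol above the minimum at the reactant end of the path, with N5-C6 at 2.43 Å (bond order 0.14), O2-C4 at 1.86 Å (0.50).

Where does the transition state lie? The transition state is reached at 34% of the stretch of the path in which the bonds change.

How high is it? The calculation finds a barrier above the minimum at the reactant end of the path, in electronic energy at B3LYP-D3(BJ)/def2-SVP in the gas phase that comes to 15.2 kcal/mol. Beside it stands a barrier above the minimum at the reactant end of the path, in electronic energy at ωB97M-V/def2-TZVP//B3LYP-D3(BJ)/def2-SVP in the gas phase that comes to 18.7 kcal/mol.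

Which of the two bonds is further along at that saddle point? O2-C4 is further along than N5-C6 at the transition state. And how far have the two bonds come by then? The two forming and breaking bonds have made 38% of their change in bond order at the transition state, on average: by that measure (under 40% early, over 60% late) it is early; where it lies on the way, in per cent of the stretch, is another measure.

Do the two bonds change at once or one after the other? Along the path O2-C4 changes before N5-C6. At which point is each of them half changed? O2-C4 is half changed at 31% of the stretch of the path in which the bonds change, and N5-C6 is half changed at 58% of that stretch. Along the path the bonds change in one stage.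

What is left of O2-C4 on the far side of the saddle point, and what has N5-C6 become? At 98% of the stretch of the path in which the bonds change the electronic energy at B3LYP-D3(BJ)/def2-SVP in the gas phase is 14.7 kcal/mol below the minimum at the reactant end of the path, with N5-C6 at 1.52 Å (bond order 0.89), O2-C4 at 2.68 Å (0.02). At 98% of that stretch the path is not yet at its end: the energy there lies 14.9 kcal/mol above the minimum at the product end of the path. The step carries a reaction energy of -29.6 kcal/mol between the minima at the two ends of the path, in electronic energy at B3LYP-D3(BJ)/def2-SVP in the gas phase.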